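We begin with the ring in which the bonds change, and for that we put the whole step on the board: `O=C[C:5]([CH:8]=[CH2:2])=[CH2:9].COC(=O)C[CH:7]=[O:6]>>COC(=O)C[C@@H:7]1[CH2:9][C:5](C=O)=[CH:8][CH2:2][O:6]1`. As drawn, from left to right, this step is a hetero-Diels-Alder reaction of a diene with a heterodienophile. On the left stands the diene `[CH2:2]=[CH:8][C:5](=[CH2:9])C=O`, its four carbons running C9, C5, C8, C2, with a formyl group on C5. The heterodienophile `COC(=O)C[CH:7]=[O:6]` brings the carbon-oxygen double bond C7-O6, and C7 carries a methylene with the ester group on it. At the saddle point the reacting atoms form a ring of six atoms, C9, C5, C8, C2, O6 and C7, and the shape is endo.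

Let us read the two sides of the arrow. C9-C7 forms, and C2-O6 forms. C5-C8 rises to a double bond. C9-C5 drops to a single bond, C8-C2 drops to a single bond, and C7-O6 drops to a single bond. On the right we have a six-membered ring with O6 in it, the formyl group on C5 and the ester chain on C7.

Our structures come from B3LYP-D3(BJ)/def2-SVP: the saddle point and the minima on both sides are optimised there, and every other level we take up is a single point on those geometries. So we have some questions for the board. How high is this saddle point at the level of the structures? What does each other level give for the same structures? And how far does each of those values stand from the first?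

Unless something else is named, barriers are counted from the separated molecules and given in electronic energy, in the gas phase, at B3LYP-D3(BJ)/def2-SVP. For this saddle point the calculation finds a barrier that comes to 14.6 kcal/mol above the separated molecules, in electronic energy at B3LYP-D3(BJ)/def2-SVP in the gas phase.

Now we take the other levels one by one. The first single point brings a barrier that comes to 24.6 kcal/mol above the separated molecules, in electronic energy at B3LYP/def2-SVP//B3LYP-D3(BJ)/def2-SVP in the gas phase. We keep that functional, swap the basis set, and write down a barrier that comes to 24.1 kcal/mol above the separated molecules, in electronic energy at B3LYP/6-31G(d)//B3LYP-D3(BJ)/def2-SVP in the gas phase. Keeping this basis set, the next level in our row comes out with a barrier that comes to 14.1 kcal/mol above the separated molecules, in electronic energy at B3LYP-D3(BJ)/6-31G(d)//B3LYP-D3(BJ)/def2-SVP in the gas phase. The final level differs in functional and basis set alike, and its single point yields a barrier that comes to 21.5 kcal/mol above the separated molecules, in electronic energy at ωB97X-D/6-311+G(d,p)//B3LYP-D3(BJ)/def2-SVP in the gas phase.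

What about the far end of the step, the product against the two starting molecules? We open this row with a reaction energy of -33.5 kcal/mol between the separate, relaxed molecules of the two sides, in electronic energy at B3LYP-D3(BJ)/def2-SVP in the gas phase. Taking the levels in the same order, we note a reaction energy of -27.7 kcal/mol between the separate, relaxed molecules of the two sides, in electronic energy at B3LYP/def2-SVP//B3LYP-D3(BJ)/def2-SVP in the gas phase. Beside it goes a reaction energy of -27.4 kcal/mol between the separate, relaxed molecules of the two sides, in electronic energy at B3LYP/6-31G(d)//B3LYP-D3(BJ)/def2-SVP in the gas phase. The third entry is a reaction energy of -33.1 kcal/mol between the separate, relaxed molecules of the two sides, in electronic energy at B3LYP-D3(BJ)/6-31G(d)//B3LYP-D3(BJ)/def2-SVP in the gas phase. We close the row with a reaction energy of -33.7 kcal/mol between the separate, relaxed molecules of the two sides, in electronic energy at ωB97X-D/6-311+G(d,p)//B3LYP-D3(BJ)/def2-SVP in the gas phase.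

Back to the barriers, now each set beside the value at the level of the structures, in the order we used before. We start with the first single point: with B3LYP-D3(BJ)/def2-SVP as the reference, B3LYP/def2-SVP//B3LYP-D3(BJ)/def2-SVP gives a barrier, counted from the separated molecules, that is 10.0 kcal/mol higher, in electronic energy in the gas phase. Then the swap of basis set: with B3LYP-D3(BJ)/def2-SVP as the reference, B3LYP/6-31G(d)//B3LYP-D3(BJ)/def2-SVP gives a barrier, counted from the separated molecules, that is 9.5 kcal/mol higher, in electronic energy in the gas phase (this shift includes the effect of dropping the dispersion correction). For the third entry, with B3LYP-D3(BJ)/def2-SVP as the reference, B3LYP-D3(BJ)/6-31G(d)//B3LYP-D3(BJ)/def2-SVP moves the barrier, counted from the separated molecules, by no more than 0.5 kcal/mol, in electronic energy in the gas phase: the two values count as about the same. And for the final entry, with B3LYP-D3(BJ)/def2-SVP as the reference, ωB97X-D/6-311+G(d,p)//B3LYP-D3(BJ)/def2-SVP gives a barrier, counted from the separated molecules, that is 6.9 kcal/mol higher, in electronic energy in the gas phase.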